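Question: how high is the barrier for the addition of `C[CH:8]=O` across the double bond of `C/[C:2](O)=[C:1](/N)O`, and how does the number depend on the level at which the energy is evaluated?

Answer: Two bonds have to be made, C2-H8 and C1-C8, and one has to be given up, C8-H8. Written with labels, the step is `C[CH:8]=O.C/[C:2](O)=[C:1](/N)O>>C[C:8](=O)[C@@:1](N)(O)[C@H:2](C)O`. In `C[CH:8]=O` the carbonyl carbon C8 carries the hydrogen H8. In `C/[C:2](O)=[C:1](/N)O` the carbon C1 bears an amino and a hydroxyl group, and its neighbour C2 bears a methyl and a hydroxyl group. The acyl carbon C8 is handed to C1 and the hydrogen H8 to C2. The bond C1-C2 drops to a single bond, and the carbonyl group at C8 is still there in the product `C[C:8](=O)[C@@:1](N)(O)[C@H:2](C)O`. At the saddle point the reacting atoms C1, C2, H8 and C8 form a ring of four atoms.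

The saddle point and the minima on both sides were optimised at B3LYP-D3(BJ)/def2-SVP; each of the other levels is a single point on those geometries. What does the barrier come to at the geometry's own level? By how much does it differ at each of the other three levels, and in which direction?

The convention comes before any energy: the level is B3LYP-D3(BJ)/def2-SVP in the gas phase and the energies are given in electronic energy, unless something else is named; a barrier is counted from the separated molecules.

Now the shifts, taken level by level. With the basis set kept and only the dispersion correction left out of the name, in electronic energy in the gas phase, the change from B3LYP-D3(BJ)/def2-SVP to B3LYP/def2-SVP//B3LYP-D3(BJ)/def2-SVP raises the barrier, counted from the separated molecules, by 6.9 kcal/mol. For the second of the other levels, in electronic energy in the gas phase, the change from B3LYP-D3(BJ)/def2-SVP to M06-2X/def2-TZVP//B3LYP-D3(BJ)/def2-SVP raises the barrier, counted from the separated molecules, by 7.1 kcal/mol. For the third, in electronic energy in the gas phase, the change from B3LYP-D3(BJ)/def2-SVP to ωB97M-V/def2-TZVP//B3LYP-D3(BJ)/def2-SVP raises the barrier, counted from the separated molecules, by 4.9 kcal/mol.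

The barriers themselves come next in the same order of levels: on the geometries optimised at B3LYP-D3(BJ)/def2-SVP, the saddle point's and those of the minima on both sides, the barrier in electronic energy above the separated molecules in the gas phase comes to 27.3 kcal/mol at B3LYP-D3(BJ)/def2-SVP, 34.1 kcal/mol at B3LYP/def2-SVP, 34.3 kcal/mol at M06-2X/def2-TZVP and 32.1 kcal/mol at ωB97M-V/def2-TZVP.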